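`C/[C:3]([C:8](=[O:6])[OH:2])=[C:9](/C)N`

A carboxylic acid group sits on C3 and an amino group on C9, and each of these two alkene carbons also bears a methyl group, in the reaction as drawn: `C/[C:3]([C:8](=[O:6])[OH:2])=[C:9](/C)N>>C[C:3](=[C:8]=[O:6])[C@:9](C)(N)[OH:2]`. The steps of one class all share one pattern of changing bonds between the same elements; in this step a carbon-oxygen bond forms, a carbon-oxygen bond breaks, a carbon-carbon single bond becomes a double bond and a carbon-carbon double bond becomes a single bond; the members are steps that start from one molecule, taken from two public data sets and computed anew. Membership goes by the changing bonds and by which of them share an atom, not by what else the molecule bears; the largest member has 10 non-hydrogen atoms.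

The reactant is an unsaturated carboxylic acid and, through the amino group on C9, also an enamine. C3 and C9 share the drawn double bond. C8 is the acid carbon attached to C3, and it bears the carbonyl oxygen O6 and the hydroxyl oxygen O2. The hydroxyl group changes its carbon in this step: the C8-O2 bond breaks and the C9-O2 bond forms. C3-C9 drops to a single bond, and C8-C3 rises to a double bond. At the saddle point C3, C8, O2 and C9 form a ring of four atoms, and O6 lies outside it. The product is a ketene, with a new cumulated chain that runs from C3 through C8 to O6. C8 now bears two double bonds and no hydroxyl group. C9 is now a saturated stereocentre that bears a methyl group, the amino group, the hydroxyl group and C3, which makes it the carbon of a hemiaminal.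

One level throughout, B3LYP-D3(BJ)/def2-SVP, geometries and harmonic frequencies included; 298.15 K, an ideal gas at 1 atm; in this class one molecule passes through the saddle point; each barrier is taken from the minimum at the reactant end of the path. Zero-point energy, thermal enthalpy and entropy all change on the way up; the first two changes, and minus the temperature times the third, make the electronic barrier a free energy of activation. For this step the calculation gives 51.8 kcal/mol in electronic energy and 50.6 kcal/mol in free energy: its correction is -1.2 kcal/mol. 284 steps counted for the class: a median correction of -2.2 kcal/mol, four in five between -3.3 kcal/mol and -0.7 kcal/mol; this step's correction lies inside that range. For a further step of the class: its electronic barrier less 2.2 kcal/mol, margin 1.5 kcal/mol: enough in at least four of five counted steps. On this step the rule predicts 49.6 kcal/mol, the calculation finds 50.6 kcal/mol, 1.0 kcal/mol away, inside the margin.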